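Student: Which bonds are gone and which are new when this ring opens?

Tutor: Start from the groups on the reacting atoms as drawn in `CC(C)C[C@@:4]1(C)[CH:1]=[CH:8][C:3]1=O>>CC(C)C/[C:4](C)=[CH:1]/[CH:8]=[C:3]=O`: C4 carries a methyl group and an isobutyl group, C3 is the carbonyl carbon, and C1 and C8 carry one hydrogen each. The step drawn here, read from left to right, is an electrocyclic ring opening of a cyclobutenone to a vinylketene. The molecule on the left is a four-membered ring holding a ketone and one carbon-carbon double bond. Going round it, C4 is bonded to C1, C1 to C8, C8 to C3 and C3 back to C4, and C4 is drawn as a stereocentre. The molecule on the right is an open chain that ends in a ketene group at C3. One bond breaks: C3-C4, the ring bond joining the carbonyl carbon to the carbon with the two alkyl groups. No bond forms between atoms that were apart in the reactant; the remaining changes lie in bonds that are already drawn. C1-C4 rises to a double bond. C3-C8 rises to a double bond, which leaves C3 doubly bonded to both C8 and oxygen. C8-C1 drops to a single bond. In the product the stereocentre is gone, C4 is an alkene carbon, and the double bond C1-C4 is drawn with the methyl group cis to C8 and the isobutyl group trans to it.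

A reaction energy here is the product side's energy less the reactant side's, taken between the reactant and the product, each at its lowest located minimum; everything here is at B3LYP-D3(BJ)/def2-SVP in the gas phase, the geometries and harmonic frequencies too; the class is one in which one molecule becomes another; each species counts as an ideal gas at 1 atm, 298.15 K. A correction of -2.8 kcal/mol leads from this step's reaction energy of -7.3 kcal/mol in electronic energy to -10.1 kcal/mol in free energy. Of this correction -0.4 kcal/mol is zero-point energy and thermal enthalpy and -2.4 kcal/mol the entropy term. Over 14,077 computed steps of every class in which one molecule becomes another (up to 26 non-hydrogen atoms), the median of the corrections is 0.0 kcal/mol and four in five fall between -1.7 kcal/mol and +2.8 kcal/mol; for any such step of a class not counted here the electronic reaction energy stands as the estimate; margin 2.8 kcal/mol. In this class by itself 919 steps are counted: a median correction of -1.8 kcal/mol, with four in five from -2.7 kcal/mol to -0.9 kcal/mol; this step lies under that range. The class's rule gives a further step's reaction energy in free energy as its electronic reaction energy less 1.8 kcal/mol, give or take 0.9 kcal/mol (how far that range reaches from its median); such a margin covers the correction alone and says nothing of how accurate either reaction energy is. Worked on this step, the rule by the count of molecules keeps -7.3 kcal/mol; computed: -10.1 kcal/mol; 2.8 kcal/mol apart, inside the count's margin of 2.8 kcal/mol. The class's rule, worked likewise: -7.3 kcal/mol less 1.8 kcal/mol gives -9.1 kcal/mol, 1.0 kcal/mol from the computed -10.1 kcal/mol, outside the class's margin of 0.9 kcal/mol; here the class's rule comes nearer.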